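Student: How high is the barrier of this step, when one saddle point can be quoted with several different numbers?

Tutor: Let us look at the bonds that have to change, labelled in `n1ccc(C(=O)Nn2/c(c3c(c(Nc4ccccc4)ncn3)[n:9]c2)=N/[H])cc1.[CH3:7][Br:2]>>O=C(c1ccncc1)Nn1/c(=N/[H])c2ncnc(c2[n+:9](c1)[CH3:7])Nc1ccccc1.[Br-:2]`: N9-C7 forms and C7-Br2 breaks. C7 is the carbon of the bromomethane, bonded to Br2 in the reactant. N9 is a ring nitrogen of the substrate, bonded to two ring carbons and carrying no formal charge. The substrate holds other nitrogen atoms too, but the drawn step involves N9 alone. In the product N9 carries C7 as a third neighbour and a formal positive charge, and Br2 stands alone as bromide with a negative charge. As drawn, the step is a displacement of halide from an alkyl halide by the ring nitrogen of a pyridine-type ring.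

Now to your question, which is really several questions. How high does the saddle point lie? In which kind of energy is that height quoted? From what zero is it counted?

Behind both energies and geometries stands OrbMol v2 (a neural network potential). Throughout, gas-phase electronic energy is meant, measured from the separate molecules, save where noted.

Take the kinds of energy in turn, with the bare electronic energy as the first. Here this step has a barrier of 30.2 kcal/mol, in electronic energy, above the separated molecules. The treatment of low modes after Grimme gives each vibration an entropy between that of a harmonic oscillator and that of a free rotor, closer to the rotor the softer the vibration, while zero-point energy and enthalpy stay harmonic. The barrier measured from the separated molecules goes up by 13.3 kcal/mol as free energy (low modes after Grimme, at 298 K and 1 atm) takes the place of electronic energy. The step then carries a barrier of 43.5 kcal/mol, in free energy, above the isolated molecules. The path was followed from a single starting conformer.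

The zero comes next, and the saddle point itself stays the same one. Two partners can be counted apart from each other, or as one unit held together. The electronic barrier is 5.1 kcal/mol higher from the complex of the two partners than from the separated molecules. The number for that zero is a barrier of 35.3 kcal/mol, in electronic energy, above the complex of both partners. Beside it stands a barrier of 37.3 kcal/mol, in free energy, above the two partners' complex. The potential aims to copy ωB97M-V with def2-TZVPD.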